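Question: how does the formyl group of `C/[CH:5]=[CH:8]\[C:4](C)(N)[CH:9]=O` travel from C4 to C5 to give `C/C(N)=C/C(C)C=O`, and what does the journey cost?

Start with what the drawn structures show. C4 is a carbon without hydrogen that carries four groups: a methyl group, an amino group, the formyl carbon C9 and the alkene carbon C8. C8 is joined by a double bond to C5, and C5 bears a methyl group. In the product the formyl carbon C9 sits on C5, and the amino and methyl groups stand on a double bond between C4 and C8. Written with labels, the step is `C/[CH:5]=[CH:8]\[C:4](C)(N)[CH:9]=O>>C[CH:5]([CH:9]=O)/[CH:8]=[C:4](/C)N`. Four bonds are involved. C5-C9 forms. C4-C9 breaks. C4-C8 rises to a double bond. C5-C8 drops to a single bond. At the transition state the reacting atoms C4, C8, C5 and C9 make up a ring of four atoms.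

What would one expect from the structures alone? The forecaster reasoned that the amino group on C4 would stabilise positive or radical character growing there as the bond to the formyl carbon stretches, so that the cleavage should run ahead of the attachment at the other end. The forecaster pictured a stretched region in which the old bond would be largely gone while the new one had yet to tighten, and it reasoned that the path would therefore run in two stages over a single transition state. The forecaster thought such a shift costly in itself, since the migrating carbon would be only weakly bound to both ends at once. It reasoned that the amino group and a product expected to lie below the reactant should bring the cost down considerably. The forecaster judged that the energy released would be moderate, so it expected a transition state midway along the change.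

Now follow the path from the reactant end. Two conventions are needed. For the energies, energies are given in electronic energy at B3LYP-D3(BJ)/def2-SVP in the gas phase, unless something else is named, and a barrier is counted from the minimum at the reactant end of the path. For the bonding, bond orders are Wiberg bond orders in the IAO basis and charges are IAO charges.

The thing to look at near the start is how the formyl carbon stands between its old and its new partner. 3% into the stretch of the path in which the bonds change, the electronic energy at B3LYP-D3(BJ)/def2-SVP in the gas phase stands at 14.9 kcal/mol above the minimum at the reactant end of the path; C5-C9 is 2.70 Å long (bond order 0.06), C4-C9 is 1.62 Å long (0.85).

Where is the top of the path? The transition state lies at 50% of the stretch of the path in which the bonds change. On its position: the blind forecast that the transition state would be central holds: judged by how far the bond changes have come, the transition state is central. The climb to it comes out as a barrier in electronic energy above the minimum at the reactant end of the path at B3LYP-D3(BJ)/def2-SVP in the gas phase that comes to 43.7 kcal/mol. A single-point energy on the same geometries yields a barrier in electronic energy above the minimum at the reactant end of the path at ωB97M-V/def2-TZVP//B3LYP-D3(BJ)/def2-SVP in the gas phase that comes to 51.1 kcal/mol. As for the height, the blind forecast of 32.0 kcal/mol for the barrier in electronic energy above the minimum at the reactant end of the path at B3LYP-D3(BJ)/def2-SVP in the gas phase lies 11.7 kcal/mol under the calculated value.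

Do the two bonds to C9 change as a pair or in sequence? C4-C9 is half changed at 35% of the stretch of the path in which the bonds change, and C5-C9 is half changed at 65% of that stretch. The blind forecast that C4-C9 would change before C5-C9 along the path holds: along the path C4-C9 changes before C5-C9.

Beyond the top, look again at the same two distances, now on the product side. 76% into the stretch of the path in which the bonds change, the electronic energy at B3LYP-D3(BJ)/def2-SVP in the gas phase stands at 34.4 kcal/mol above the minimum at the reactant end of the path; C5-C9 is 1.82 Å long (bond order 0.68), C4-C9 is 2.33 Å long (0.13).

What remains is the form of the path as a whole: the blind forecast that the path would run in two stages does not hold: the path has a single stage.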